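What the forecaster could see was the drawing of the step, with the reacting atoms numbered and the bonds that change marked. What it could not see was any number from the calculation: no energy, no length, no bond order.

The step as drawn: `COC(=O)[N:3]=[N+:9]=[N-:5].CC[C:1](C)=[CH2:7]>>CC[C@@:1]1(C)[N:5]=[N:9][N:3](C(=O)OC)[CH2:7]1`. The step drawn here, read from left to right, is a 1,3-dipolar cycloaddition of an azide to an alkene. Partner A is `COC(=O)[N:3]=[N+:9]=[N-:5]`, which bears N3, N5 and N9, and partner B is `[CH2:7]=[C:1](C)CC`, which bears C1 and C7.

Take the left side first. The azide is a chain of three nitrogens, N3, N9 and N5, and N3 carries the ester group. In the alkene, C7 is a bare methylene end, and C1 carries a methyl and an ethyl group. Now the right side. N3 is bonded to C7 and N5 is bonded to C1, so two bonds form and a ring of five atoms closes: N3, N9, N5, C1 and C7. N3-N9 drops to a single bond, and C7-C1 drops to a single bond. The ester group stays on N3, and the methyl and ethyl groups stay on C1.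

That reading leaves three questions: how long the two forming bonds are at the saddle point, how far along the path that point sits, and how high the climb is.

The forecaster reasoned that the ester group on N3 should draw electron density out of the azide. It thought, mistakenly, that N3 should then be the electrophilic end of the dipole; in an azide that end is the terminal nitrogen, here N5. The forecaster pictured C7 as the nucleophilic end of the alkene, and it expected N3-C7 to be the more developed contact at the transition state. The forecaster thought that C1 would best support positive charge. It expected bond formation at C1 to trail, and it expected the N5-C1 distance to be appreciably longer. The forecaster inferred an early transition state, since it expected the forming bonds to be still long and the overall reaction to release energy. The forecaster judged that the frontier orbitals of the partners would be poorly matched. It reasoned that the alkyl groups would activate the alkene only weakly, and that the ester should help somewhat. It concluded that the step should be rather sluggish.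

Now the optimised structures. The path has a single stage. The saddle point has N3-C7 measuring 2.18 Å at the transition state. The forecast of 2.10 Å for N3-C7 turned out 0.08 Å too short, which counts as a hit. At the other end of the growing ring, the calculation has N5-C1 measuring 2.16 Å. The forecast of 2.40 Å for N5-C1 turned out 0.24 Å too long. Side by side, N3-C7 at the transition state, 2.18 Å, and N5-C1, 2.16 Å, are about the same. The closed ring has N3-C7 measuring 1.46 Å at the product end of the path and N5-C1 measuring 1.50 Å.

How far have the bonds come at the saddle point? By bond order is meant the Wiberg bond order in the IAO basis, by charge the IAO charge, at B3LYP-D3(BJ)/def2-SVP. The two new bonds stand at an N3-C7 bond order of 0.30 at the transition state and an N5-C1 bond order of 0.33. Of the bonds already present in the drawing, the same structure has an N3-N9 bond order of 1.36 and a C7-C1 bond order of 1.53. N3-C7 stands at 31% of its change in bond order, and N5-C1 stands at 35% of its change in bond order. The two forming bonds have made 33% of their change in bond order on average. The structure carries a synchronicity of 0.95 at the transition state. The blind forecast that the transition state would be early holds: the saddle point is early.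

The energies come next. Unless the sentence names something else, read every energy as enthalpy at ωB97M-V/def2-TZVP on geometries from B3LYP-D3(BJ)/def2-SVP in the gas phase and every barrier as measured from the separated molecules. For the frontier orbitals, the gap from the HOMO of partner A to the LUMO of partner B at B3LYP-D3(BJ)/def2-SVP, 8.6 eV, is larger than the gap from the HOMO of partner B to the LUMO of partner A at B3LYP-D3(BJ)/def2-SVP, 5.3 eV. Then there is the price of getting each partner into shape for the ring. The electronic distortion energy of partner B at B3LYP-D3(BJ)/def2-SVP in the gas phase, 7.4 kcal/mol, is smaller than that of partner A, 23.4 kcal/mol. Once distorted, the two meet with an electronic interaction energy of -16.2 kcal/mol between the two distorted partners at the transition state at B3LYP-D3(BJ)/def2-SVP in the gas phase. Across the step as drawn, the calculation has a reaction energy of -30.3 kcal/mol between the separate, relaxed molecules of the two sides, in enthalpy at ωB97M-V/def2-TZVP//B3LYP-D3(BJ)/def2-SVP in the gas phase.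

Last comes the climb itself. One set of structures, the saddle point and the minima on both sides as optimised at B3LYP-D3(BJ)/def2-SVP, gives a barrier in enthalpy above the separated molecules in the gas phase of 15.2 kcal/mol at B3LYP-D3(BJ)/def2-SVP, 13.8 kcal/mol at B3LYP-D3(BJ)/6-31G(d), 21.6 kcal/mol at M06-2X/6-311+G(d,p), 25.4 kcal/mol at M06-2X/def2-TZVP and 22.7 kcal/mol at ωB97M-V/def2-TZVP. The blind forecast of 22.0 kcal/mol for the barrier in enthalpy above the separated molecules at ωB97M-V/def2-TZVP//B3LYP-D3(BJ)/def2-SVP in the gas phase turned out 0.7 kcal/mol too low, which counts as a hit.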